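What can be trusted before any energy is quoted? Only the drawn structures, so the step comes first: `[H]/[N:8]=[N:2]/[CH:3]1[CH2:9][CH2:4]1>>[NH2:8]/[N:2]=[CH:3]\[CH:9]=[CH2:4]`. On the left, a three-membered carbon ring hangs on N2 through C3, and the terminal nitrogen N8 carries one hydrogen. One ring neighbour of C3 is C9, which holds H9, and C4 is the other methylene group of the ring. On the right, the ring is gone: an open chain ends in a methylene group at C4, and N8 carries two hydrogens.

Which bonds have to change? H9 passes from C9 to N8, so C9-H9 breaks and N8-H9 forms. C3-C4 breaks, and that opens the ring. C9-C4 rises to a double bond, C3-N2 rises to a double bond, and N8-N2 drops to a single bond. At the saddle point the reacting atoms form a ring of six atoms.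

The saddle point and the minima on both sides were optimised at B3LYP-D3(BJ)/def2-SVP in the gas phase. The two other levels, B3LYP/def2-SVP and ωB97M-V/def2-TZVP, are single points on those geometries. A sceptic now has to ask several things. How high is this barrier? When someone quotes it, which level is meant, and how far does the number differ from one level to the next? What does the reaction energy come to at each of them?

One convention has to be fixed for all that comes: unless something else is named, an energy here is an electronic energy at B3LYP-D3(BJ)/def2-SVP in the gas phase, and a barrier is counted from the minimum at the reactant end of the path.

The shifts come first. What does the dispersion term do, on the way to B3LYP/def2-SVP? At B3LYP-D3(BJ)/def2-SVP, in electronic energy, the D3(BJ) dispersion term moves the barrier, counted from the minimum at the reactant end of the path, by 0.3 kcal/mol, which counts as about the same. And the remaining level, with another functional and another basis set? Going from B3LYP-D3(BJ)/def2-SVP to ωB97M-V/def2-TZVP//B3LYP-D3(BJ)/def2-SVP, in electronic energy in the gas phase, raises the barrier, counted from the minimum at the reactant end of the path, by 5.2 kcal/mol.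

A shift still leaves open the height itself, so what does each level give for the barrier? With the saddle point and the minima on both sides kept as optimised at B3LYP-D3(BJ)/def2-SVP, the barrier in electronic energy above the minimum at the reactant end of the path in the gas phase comes to 49.0 kcal/mol at B3LYP-D3(BJ)/def2-SVP, 49.4 kcal/mol at B3LYP/def2-SVP and 54.2 kcal/mol at ωB97M-V/def2-TZVP.

One question remains: how do the two ends of the path stand to each other? The geometry's own level has a reaction energy in electronic energy between the minima at the two ends of the path at B3LYP-D3(BJ)/def2-SVP in the gas phase that comes to -13.9 kcal/mol. For the same pair of minima, the next level in the order has a reaction energy in electronic energy between the minima at the two ends of the path at B3LYP/def2-SVP//B3LYP-D3(BJ)/def2-SVP in the gas phase that comes to -13.5 kcal/mol. The last of the three closes the account with a reaction energy in electronic energy between the minima at the two ends of the path at ωB97M-V/def2-TZVP//B3LYP-D3(BJ)/def2-SVP in the gas phase that comes to -8.3 kcal/mol.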